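The forecaster could see the drawn structures, the list of bonds that change, the level of theory and the medium; it could see no energy, no length and no bond order from the calculation. The reaction is `CC(=O)[N-:8][N+:1](C)=[CH2:9].Cl[C:7]#[CH:5]>>CC(=O)[N:8]1[N:1](C)[CH2:9][C:7](Cl)=[CH:5]1`, and partner A is `[CH2:9]=[N+:1](C)[N-:8]C(C)=O`, which bears N1, N8 and C9, and partner B is `[CH:5]#[C:7]Cl`, which bears C5 and C7. In partner A the positively charged N1 stands between the methylene carbon C9 and the negatively charged N8, which carries the acetyl group. In partner B the chlorine sits on C7, and C5 carries the only hydrogen. As drawn, C9-C7 forms and N8-C5 forms, so a five-membered ring closes. The product is `CC(=O)N1C=C(Cl)CN1C`.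

The forecaster reasoned that N8 is the electron-rich end of the dipole, and it thought that the acetyl group takes part of that charge into its carbonyl. The forecaster pictured C5 as the more electron-poor and more accessible end of the alkyne (probably mistaking the polarity, since the chlorine tends to leave C7 the more electron-poor carbon), and it thought that C7 is shielded by the lone pairs of the chlorine. The contact between N8 and C5 was therefore expected to be the shorter of the two at the saddle point, and the contact between C9 and C7 was expected to be the longer one. Bending the linear alkyne should, the forecaster argued, lengthen both contacts. For the barrier the forecaster judged the dipole to be reactive and the halogenated alkyne to be a reasonable partner. The forecaster assumed a strongly exothermic ring closure, so the transition state should lie toward the reactant side.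

The geometry comes before the energies. The optimised saddle point has a single imaginary frequency of 388i cm-1, and the path runs in one stage. Between the methylene carbon and the chlorine-bearing carbon it shows a C9-C7 distance of 2.22 Å at the transition state. On this contact, the forecast of 2.38 Å for C9-C7 is 0.16 Å longer than the calculated value. The acylated nitrogen and the terminal alkyne carbon stand at an N8-C5 distance of 2.42 Å. The forecast of 2.12 Å for N8-C5 is 0.30 Å shorter than the calculated value. The guess that N8-C5 would be the shorter contact does not hold: it is the longer one.

The height of the saddle point needs a convention: unless something else is named, an energy here is an electronic energy at ωB97M-V/def2-TZVP on geometries from B3LYP-D3(BJ)/def2-SVP in the gas phase, and a barrier is counted from the separated molecules. On the geometry's own level the calculation gives a barrier in electronic energy above the separated molecules at B3LYP-D3(BJ)/def2-SVP in the gas phase that comes to 6.9 kcal/mol. The single-point energy on the same geometry yields a barrier in electronic energy above the separated molecules at ωB97M-V/def2-TZVP//B3LYP-D3(BJ)/def2-SVP in the gas phase that comes to 10.9 kcal/mol. For this quantity, the blind forecast of 17.0 kcal/mol for the barrier in electronic energy above the separated molecules at ωB97M-V/def2-TZVP//B3LYP-D3(BJ)/def2-SVP in the gas phase lies 6.1 kcal/mol over the calculated value. The ring closure has a reaction energy in electronic energy between the separate, relaxed molecules of the two sides at ωB97M-V/def2-TZVP//B3LYP-D3(BJ)/def2-SVP in the gas phase that comes to -66.3 kcal/mol.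

The remaining question is where on the way from reactants to product the saddle point lies. Here the charges are IAO charges and the bond orders are of Wiberg's kind, in the IAO basis, at B3LYP-D3(BJ)/def2-SVP. By this count C9-C7 has covered 30% of the way to its product bond order at the transition state, and N8-C5 has covered 18% of the way to its product bond order. In the calculation, on average the two forming bonds stand at 24% of their change in bond order. As to the position of the saddle point, the blind forecast that the transition state would be early holds: the transition state is early.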